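`c1coc([C:4](=[O:1])[CH2:2][SiH3:7])c1`

The reactant carries a furan ring, five ring atoms of which one is oxygen. On the ring carbon beside that oxygen stands C4, a carbonyl carbon with its double bond to O1. The other neighbour of C4 is the methylene carbon C2, and C2 bears the silyl group through Si7. O1 and Si7 thus stand at the two ends of the chain O1, C4, C2, Si7. The reaction as drawn is `c1coc([C:4](=[O:1])[CH2:2][SiH3:7])c1>>c1coc([C:4]([O:1][SiH3:7])=[CH2:2])c1`.

The step drawn here, read from left to right, is a 1,3-shift of a silyl group from carbon to oxygen.

Read from the two structures, Si7-O1 forms and Si7-C2 breaks. C2-C4 rises to a double bond, and C4-O1 drops to a single bond. The furan ring stays on C4 in both structures.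

The saddle point of this step and the minima on both sides were optimised at B3LYP-D3(BJ)/def2-SVP. Three further levels enter as single points on those same geometries. How high is the barrier at the level of the geometry, what does each further level give for this saddle point, and how far does each stand from the first value?

For the energies that follow, unless something else is named, barriers are counted from the reactant at its lowest located minimum and given in electronic energy, in the gas phase, at B3LYP-D3(BJ)/def2-SVP. The level of the geometry itself assigns the step a barrier of 31.0 kcal/mol at B3LYP-D3(BJ)/def2-SVP in the gas phase, in electronic energy, above the reactant at its lowest located minimum. With the other basis set, on the same geometries, the step has a barrier of 30.1 kcal/mol at B3LYP-D3(BJ)/6-31G(d)//B3LYP-D3(BJ)/def2-SVP in the gas phase, in electronic energy, above the reactant at its lowest located minimum. A second functional gives a barrier of 29.7 kcal/mol at PBE0-D3(BJ)/def2-SVP//B3LYP-D3(BJ)/def2-SVP in the gas phase, in electronic energy, above the reactant at its lowest located minimum. A third functional gives a barrier of 32.7 kcal/mol at ωB97X-D/def2-SVP//B3LYP-D3(BJ)/def2-SVP in the gas phase, in electronic energy, above the reactant at its lowest located minimum.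

What separates the two ends of the step? The level of the geometry assigns a -4.1 kcal/mol reaction energy at B3LYP-D3(BJ)/def2-SVP in the gas phase, in electronic energy, between the reactant and the product, each at its lowest located minimum. The other basis set gives a -2.5 kcal/mol reaction energy at B3LYP-D3(BJ)/6-31G(d)//B3LYP-D3(BJ)/def2-SVP in the gas phase, in electronic energy, between the reactant and the product, each at its lowest located minimum. The second functional gives a -1.9 kcal/mol reaction energy at PBE0-D3(BJ)/def2-SVP//B3LYP-D3(BJ)/def2-SVP in the gas phase, in electronic energy, between the reactant and the product, each at its lowest located minimum. The third functional gives a -1.7 kcal/mol reaction energy at ωB97X-D/def2-SVP//B3LYP-D3(BJ)/def2-SVP in the gas phase, in electronic energy, between the reactant and the product, each at its lowest located minimum.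

Now the barrier at each further level, set against the level of the geometry. For the basis set, in electronic energy in the gas phase, the change from B3LYP-D3(BJ)/def2-SVP to B3LYP-D3(BJ)/6-31G(d)//B3LYP-D3(BJ)/def2-SVP moves the barrier, counted from the reactant at its lowest located minimum, by 0.9 kcal/mol: the two values count as about the same. For the second functional, in electronic energy in the gas phase, the change from B3LYP-D3(BJ)/def2-SVP to PBE0-D3(BJ)/def2-SVP//B3LYP-D3(BJ)/def2-SVP lowers the barrier, counted from the reactant at its lowest located minimum, by 1.3 kcal/mol. For the third, in electronic energy in the gas phase, the change from B3LYP-D3(BJ)/def2-SVP to ωB97X-D/def2-SVP//B3LYP-D3(BJ)/def2-SVP raises the barrier, counted from the reactant at its lowest located minimum, by 1.7 kcal/mol.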